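A: Bonds first. In `CCC(=O)c1cc[c:9]([O:6]/[CH:5]=[N:4]/C)nc1>>CCC(=O)c1cc[c:9]([N:4](C)[CH:5]=[O:6])nc1`, C9-N4 forms and C9-O6 breaks.

B: What happens in the chain between those two atoms?

A: O6 and N4 are both joined to C5. O6-C5 rises to a double bond, and C5-N4 drops to a single bond. C9 is the ring carbon next to the ring nitrogen, and the methyl group stays on N4. The step drawn here, read from left to right, is a Chapman rearrangement.

B: So C9 changes partner, from O6 to N4. How high is the saddle point on the way, and does one number describe it? From where do we count, and in which kind of energy?

A: Take one convention to begin with. The setting, unless another is named: electronic energy, ωB97M-V/def2-TZVP//B3LYP-D3(BJ)/def2-SVP, the gas phase, with a barrier measured from the reactant at its lowest located minimum. On that footing the calculation has a barrier of 37.6 kcal/mol in electronic energy above the reactant at its lowest located minimum at ωB97M-V/def2-TZVP//B3LYP-D3(BJ)/def2-SVP in the gas phase.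

B: That is the bare electronic energy. Now add the zero-point term.

A: With that term the step carries a barrier of 36.5 kcal/mol in electronic energy with zero-point energy above the reactant at its lowest located minimum at ωB97M-V/def2-TZVP//B3LYP-D3(BJ)/def2-SVP in the gas phase.

B: Enthalpy next?

A: The enthalpy count comes out as a barrier of 36.3 kcal/mol in enthalpy above the reactant at its lowest located minimum at ωB97M-V/def2-TZVP//B3LYP-D3(BJ)/def2-SVP in the gas phase.

B: And the free energy?

A: The free energy of activation is the gap in Gibbs energy between the saddle point and the starting minimum, the quantity that enters the rate expression of transition state theory. Here the calculation arrives at a barrier of 37.0 kcal/mol in free energy (harmonic, 1 atm) above the reactant at its lowest located minimum at ωB97M-V/def2-TZVP//B3LYP-D3(BJ)/def2-SVP in the gas phase.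

B: That treats every mode as harmonic. What about the low modes?

A: Their second treatment gives a barrier of 36.8 kcal/mol in free energy (low modes after Grimme, 1 atm) above the reactant at its lowest located minimum at ωB97M-V/def2-TZVP//B3LYP-D3(BJ)/def2-SVP in the gas phase.

B: Both of those refer to one standard state. What happens at the other?

A: The harmonic route there gives a barrier of 37.0 kcal/mol in free energy (harmonic, 1 M) above the reactant at its lowest located minimum at ωB97M-V/def2-TZVP//B3LYP-D3(BJ)/def2-SVP in the gas phase. Beside it stands a barrier of 36.8 kcal/mol in free energy (low modes after Grimme, 1 M) above the reactant at its lowest located minimum at ωB97M-V/def2-TZVP//B3LYP-D3(BJ)/def2-SVP in the gas phase.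

B: Every figure so far starts from the lowest minimum of the reactant. Does the path offer another zero?

A: Yes, the path has a minimum at its reactant end, a starting point of its own. Counted from there, the step has a barrier of 36.8 kcal/mol in electronic energy above the minimum at the reactant end of the path at ωB97M-V/def2-TZVP//B3LYP-D3(BJ)/def2-SVP in the gas phase.

B: Where does the step lead, once C9-N4 stands?

A: The step has a -21.2 kcal/mol reaction energy in electronic energy between the minima at the two ends of the path at ωB97M-V/def2-TZVP//B3LYP-D3(BJ)/def2-SVP in the gas phase. It also shows a -25.0 kcal/mol reaction energy in electronic energy between the minima at the two ends of the path at B3LYP-D3(BJ)/def2-SVP in the gas phase.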